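Which number is "the barrier" of this step, when several are quoted for one and the same saddle point?

Let us start with the bonds to be made and broken, in the reaction as drawn: `COC(=O)[C:5](/[CH:9]=[CH:7]/N(C)C(C)=O)=[N+:1]=[N-:8]>>COC(=O)[C:5]1=[CH:9][C@@H:7](N(C)C(C)=O)[N:8]=[N:1]1`. The new bond is C7-N8. C7-C9 and C5-N1 drop to single bonds, and C9-C5 rises to a double bond. Read the left side slowly: C5 carries the ester group and the diazo unit, with N1 attached to C5 and N8 at the end of that unit. C9 links C5 to C7, and C7 holds the amide nitrogen. N8 and C7 are the two ends of the chain, so joining them closes a ring. The product carries a five-membered ring. As drawn, from left to right, this step is a 1,5-electrocyclisation of a vinyldiazo compound to a 3H-pyrazole.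

So much comes from the drawing alone. What it leaves open are the energies. How high does the saddle point stand above the start of the path? How far does that height move when the same structures are treated at another level? How far does it move when the surroundings change? And where does the path end, relative to where it began?

A barrier figure means something only with its labels attached, so we fix them now. Barriers are counted from the minimum at the reactant end of the path; unless something else is named they are given in electronic energy, in the gas phase, at ωB97M-V/def2-TZVP//B3LYP-D3(BJ)/def2-SVP. On that footing the step has a barrier in electronic energy above the minimum at the reactant end of the path at ωB97M-V/def2-TZVP//B3LYP-D3(BJ)/def2-SVP in the gas phase that comes to 27.7 kcal/mol. This is our reference figure.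

Now keep the geometries and change the level. Keeping the structures of the saddle point and of the minima on both sides as B3LYP-D3(BJ)/def2-SVP gave them, the barrier in electronic energy above the minimum at the reactant end of the path in the gas phase is 27.9 kcal/mol at B3LYP-D3(BJ)/def2-SVP, 28.9 kcal/mol at M06-2X/6-31G(d), 28.3 kcal/mol at ωB97X-D/6-311+G(d,p), 29.5 kcal/mol at ωB97X-D/def2-SVP and 27.7 kcal/mol at ωB97M-V/def2-TZVP. Every one of these belongs to one saddle point. Next, compare them one at a time with the level that made the geometries. Set against B3LYP-D3(BJ)/def2-SVP, M06-2X/6-31G(d)//B3LYP-D3(BJ)/def2-SVP moves the barrier, counted from the minimum at the reactant end of the path, by 1.0 kcal/mol, which counts as about the same, both in electronic energy in the gas phase. Next, set against B3LYP-D3(BJ)/def2-SVP, ωB97X-D/6-311+G(d,p)//B3LYP-D3(BJ)/def2-SVP moves the barrier, counted from the minimum at the reactant end of the path, by 0.3 kcal/mol, which counts as about the same, both in electronic energy in the gas phase. Then, set against B3LYP-D3(BJ)/def2-SVP, ωB97X-D/def2-SVP//B3LYP-D3(BJ)/def2-SVP raises the barrier, counted from the minimum at the reactant end of the path, by 1.6 kcal/mol, both in electronic energy in the gas phase.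

The medium comes last, one model at a time. Going from the gas phase to a conductor-like polarizable continuum model of toluene at B3LYP-D3(BJ)/def2-SVP, in electronic energy, moves the barrier, counted from the minimum at the reactant end of the path, by 0.6 kcal/mol, which counts as about the same. Next, going from the gas phase to the SMD (solvation model based on density) continuum model of toluene at B3LYP-D3(BJ)/def2-SVP, in electronic energy, moves the barrier, counted from the minimum at the reactant end of the path, by 0.8 kcal/mol, which counts as about the same. Then, going from the gas phase to the SMD (solvation model based on density) continuum model of acetonitrile at B3LYP-D3(BJ)/def2-SVP, in electronic energy, lowers the barrier, counted from the minimum at the reactant end of the path, by 1.8 kcal/mol.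

That leaves the question of where the step leads. The path ends with a reaction energy of 9.6 kcal/mol in electronic energy between the minima at the two ends of the path at B3LYP-D3(BJ)/def2-SVP in the gas phase. The step shows a reaction energy of -0.2 kcal/mol in electronic energy between the minima at the two ends of the path at ωB97M-V/def2-TZVP//B3LYP-D3(BJ)/def2-SVP in the gas phase.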